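On the left of `CO/[CH:2]=[CH:1]/[CH2:9][B:6]1OCCO1>>CO[C@@H:2]([CH:1]=[CH2:9])[B:6]1OCCO1`, a methoxy group sits on C2 and a boron group on C9, with C1 between them. As drawn, from left to right, this step is a 1,3-borotropic shift of an allylboron compound.

The chain of the reactant runs C2, C1, C9. C2 and C1 are joined by a double bond, drawn trans, with the methoxy group and the C9 methylene on opposite sides of it. Each of these two alkene carbons carries one hydrogen. The methoxy oxygen is bonded directly to C2, and this end of the chain is an enol ether. C9 is a methylene with two hydrogens, bonded to C1 on one side and to boron on the other. The boron atom, B6, has three bonds: one to C9 and one to each of two oxygens. Those two oxygens are linked by a two-carbon bridge, and with boron they close a five-membered ring. None of the bonds inside that ring stands among those that change, and neither does any bond of the methoxy group.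

There is one molecule on the left and one on the right, with the same atoms in each. Four bonds change. B6-C2 forms, a new bond between boron and the carbon that carries the methoxy group. B6-C9 breaks. C9-C1 rises to a double bond, and C1-C2 drops to a single bond. The product has a terminal vinyl group made of C1 and C9, and C2 now bears a hydrogen, the methoxy group, boron and that vinyl group: four different groups, drawn with one configuration.

Both barriers count from the reactant at its lowest located minimum, at B3LYP-D3(BJ)/def2-SVP, with geometries and harmonic frequencies of that level, as an ideal gas at 298.15 K and 1 atm; in this class one molecule passes through the saddle point. From electronic to Gibbs free energy a barrier adds three changes: zero-point energy, thermal enthalpy, and entropy times minus the temperature. The barrier goes from 49.6 kcal/mol in electronic energy to 51.0 kcal/mol in free energy: by +1.4 kcal/mol. By itself the entropy term is +3.3 kcal/mol: on one molecule's way to the saddle point, translation and nearly all rotation stay as they were. Over 131 counted reactions of the class: a median of +2.8 kcal/mol, +1.4 kcal/mol to +4.1 kcal/mol for four in five; here it lies at the lower end of that range. Adding 2.8 kcal/mol to the electronic barrier of each of these reactions gave the one in free energy to within 1.4 kcal/mol in at least four cases in five: the margin to keep. Here: 49.6 kcal/mol plus 2.8 kcal/mol makes 52.4 kcal/mol, against 51.0 kcal/mol computed: 1.4 kcal/mol apart, inside the margin.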